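`c1ccc([N-:8][N+:9]#[CH:6])cc1.CS[C:3]#[C:1]C`

The bonds change in a ring of five atoms: C6, N9, N8, C3 and C1. Here is the step as drawn: `c1ccc([N-:8][N+:9]#[CH:6])cc1.CS[C:3]#[C:1]C>>CS[c:3]1[n:8](-c2ccccc2)[n:9][cH:6][c:1]1C`. The step drawn here, read from left to right, is a 1,3-dipolar cycloaddition of a nitrile imine to an alkyne.

In `[CH:6]#[N+:9][N-:8]c1ccccc1` the chain runs C6, N9, N8, and N8 carries the phenyl group. In `C[C:1]#[C:3]SC`, C3 and C1 are the two carbons of the triple bond; C3 carries the methylthio group and C1 the methyl group. The new bonds are C6-C1 and N8-C3, and they close the five-membered ring of `CSc1c(C)cnn1-c1ccccc1`.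

How high is the pass to that ring? A single saddle point can be quoted as several numbers, all correct, so which number belongs to which kind of energy, and what happens to it when the method changes?

Unless something else is named, barriers are counted from the separated molecules and given in electronic energy, in the gas phase, at ωB97M-V/def2-TZVP//B3LYP-D3(BJ)/def2-SVP. The calculation gives a barrier of 9.4 kcal/mol above the separated molecules, in electronic energy at ωB97M-V/def2-TZVP//B3LYP-D3(BJ)/def2-SVP in the gas phase. With zero-point energy included, the same saddle point has a barrier of 10.0 kcal/mol above the separated molecules, in electronic energy with zero-point energy at ωB97M-V/def2-TZVP//B3LYP-D3(BJ)/def2-SVP in the gas phase. Seen from the level of the geometry, going from electronic energy to electronic energy with zero-point energy at B3LYP-D3(BJ)/def2-SVP in the gas phase moves the barrier, counted from the separated molecules, by 0.6 kcal/mol: the two values count as about the same. Enthalpy comes next, with a barrier of 9.8 kcal/mol above the separated molecules, in enthalpy at ωB97M-V/def2-TZVP//B3LYP-D3(BJ)/def2-SVP in the gas phase. From the same vantage, going from electronic energy to enthalpy at B3LYP-D3(BJ)/def2-SVP in the gas phase moves the barrier, counted from the separated molecules, by 0.4 kcal/mol: the two values count as about the same.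

The free energy of activation is the difference in free energy between the transition state and the separated molecules, at a chosen temperature and standard state. The plain harmonic treatment gives a barrier of 22.3 kcal/mol above the separated molecules, in free energy (harmonic, 1 atm) at ωB97M-V/def2-TZVP//B3LYP-D3(BJ)/def2-SVP in the gas phase. Changing only the standard state leads to a barrier of 20.4 kcal/mol above the separated molecules, in free energy (harmonic, 1 M) at ωB97M-V/def2-TZVP//B3LYP-D3(BJ)/def2-SVP in the gas phase. Treating the low modes after Grimme leads to a barrier of 23.4 kcal/mol above the separated molecules, in free energy (low modes after Grimme, 1 atm) at ωB97M-V/def2-TZVP//B3LYP-D3(BJ)/def2-SVP in the gas phase. That treatment with the other standard state leaves a barrier of 21.5 kcal/mol above the separated molecules, in free energy (low modes after Grimme, 1 M) at ωB97M-V/def2-TZVP//B3LYP-D3(BJ)/def2-SVP in the gas phase. Counted on the level of the geometry, going from electronic energy to free energy (low modes after Grimme, 1 M) at B3LYP-D3(BJ)/def2-SVP in the gas phase raises the barrier, counted from the separated molecules, by 12.1 kcal/mol.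

Now the method itself. How far does the electronic barrier move from one level to the next on unchanged geometries? Level after level on the same structures (the saddle point and the minima on both sides, from B3LYP-D3(BJ)/def2-SVP), the barrier in electronic energy above the separated molecules in the gas phase reads 5.3 kcal/mol at B3LYP-D3(BJ)/def2-SVP, 11.4 kcal/mol at B3LYP/6-31G(d), 9.2 kcal/mol at M06-2X/6-311+G(d,p), 9.3 kcal/mol at ωB97X-D/def2-SVP and 9.4 kcal/mol at ωB97M-V/def2-TZVP. Take the shifts one at a time. With B3LYP-D3(BJ)/def2-SVP as the reference, B3LYP/6-31G(d)//B3LYP-D3(BJ)/def2-SVP gives a barrier, counted from the separated molecules, that is 6.1 kcal/mol higher, in electronic energy in the gas phase. In the same comparison, with B3LYP-D3(BJ)/def2-SVP as the reference, M06-2X/6-311+G(d,p)//B3LYP-D3(BJ)/def2-SVP gives a barrier, counted from the separated molecules, that is 3.9 kcal/mol higher, in electronic energy in the gas phase. And on the third count, with B3LYP-D3(BJ)/def2-SVP as the reference, ωB97X-D/def2-SVP//B3LYP-D3(BJ)/def2-SVP gives a barrier, counted from the separated molecules, that is 4.0 kcal/mol higher, in electronic energy in the gas phase.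

Where does the step lead once the ring has closed? The step shows a reaction energy that comes to -96.5 kcal/mol between the minima at the two ends of the path, in electronic energy at B3LYP-D3(BJ)/def2-SVP in the gas phase. The calculation also has a reaction energy that comes to -100.5 kcal/mol between the minima at the two ends of the path, in electronic energy at ωB97M-V/def2-TZVP//B3LYP-D3(BJ)/def2-SVP in the gas phase.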